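The forecaster in this case saw the structures of the reactants and the product, the bonds that change, the level of theory and the medium. It saw no number from the calculation: no energy, no length, no bond order. The step in front of it is `CC[C:3]([CH:5]=[CH2:9])=[CH2:1].O=C[C:8](F)=[CH2:6]>>CC[C:3]1=[CH:5][CH2:9][CH2:6][C@:8](F)(C=O)[CH2:1]1`.

The step drawn here, read from left to right, is a Diels-Alder reaction.

Partner A is `[CH2:9]=[CH:5][C:3](=[CH2:1])CC`, which bears C1, C3, C5 and C9, and partner B is `[CH2:6]=[C:8](F)C=O`, which bears C6 and C8.

The drawing alone tells a good deal. In partner A, C3 carries the ethyl group and is joined to C1 by a double bond, and C5 is joined to C9 by a second double bond. In partner B, C6 is a bare methylene end, doubly bonded to C8, and C8 also carries the fluorine and the formyl group. Two bonds form, C9-C6 and C1-C8, and the atoms C1, C3, C5, C9, C6 and C8 make up the six-membered ring of the product. C5-C3 rises to a double bond. C9-C5, C3-C1 and C6-C8 each drop to a single bond. The path at issue is exo, with the carbonyl of the formyl group s-cis to the C6-C8 double bond.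

From these structures the forecaster expected the two forming bonds to have unequal lengths at the saddle point. It expected C9-C6 to be the shorter of the two. The forecaster reasoned that the largest orbital coefficients of both partners would lie at C9 and C6, probably mistakenly for partner A, where the ethyl group on C3 should put the largest HOMO coefficient at C1. It also reasoned that the fluorine and the aldehyde group on C8 would delay C1-C8. For the barrier, the forecaster reasoned that the inductive pull of the fluorine would add to the activation by the aldehyde group. It thought the two substituents on C8 would add some cost. The forecaster expected a strongly exothermic step, because two sigma bonds would replace pi bonds. It concluded that the transition state should lie early on the reaction coordinate. Both forming bonds would still be stretched well past their final lengths.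

The geometry of the saddle point comes first. The optimised structure has a C9-C6 distance of 2.07 Å at the transition state.

The forecast of 2.05 Å for C9-C6 is 0.02 Å shorter than the calculated value and counts as a hit.

The bond closing the ring at C8 shows a C1-C8 distance of 2.52 Å.

The forecast of 2.40 Å for C1-C8 is 0.12 Å shorter than the calculated value and counts as a hit.

The finished ring has a C9-C6 distance of 1.55 Å at the product end of the path and a C1-C8 distance of 1.54 Å.

Lengths alone leave open how far the electrons have moved, and for that the bond orders are the measure. The bond orders are of Wiberg's kind, in the IAO basis and the charges are IAO charges, at B3LYP-D3(BJ)/def2-SVP. The saddle point has C9-C6 with a bond order of 0.46 at the transition state and C1-C8 with a bond order of 0.21. Inside partner A the same structure has C5-C3 with a bond order of 1.33, C9-C5 with a bond order of 1.45 and C3-C1 with a bond order of 1.55. Partner B contributes C6-C8 with a bond order of 1.41. C9-C6 has covered 46% of the way to its product bond order, and C1-C8 has covered 22% of the way to its product bond order. The two forming bonds have made 34% of their change in bond order on average, with a synchronicity of 0.64 at the transition state.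

The blind forecast that the transition state would be early holds: the transition state is early.

The path has a single stage, and along the path C9-C6 changes before C1-C8.

The energies remain. The setting, unless another is named: enthalpy, ωB97M-V/def2-TZVP//B3LYP-D3(BJ)/def2-SVP, the gas phase, with a barrier measured from the separated molecules. Between the two sides of the step, the calculation arrives at a -46.7 kcal/mol reaction energy at ωB97M-V/def2-TZVP//B3LYP-D3(BJ)/def2-SVP in the gas phase, in enthalpy, between the separate, relaxed molecules of the two sides. On the frontier orbitals, the gap from the HOMO of partner A to the LUMO of partner B at B3LYP-D3(BJ)/def2-SVP, 4.1 eV, is smaller than the gap from the HOMO of partner B to the LUMO of partner A at B3LYP-D3(BJ)/def2-SVP, 6.9 eV. Reshaping the molecules has its price, and the electronic distortion energy of partner B at B3LYP-D3(BJ)/def2-SVP in the gas phase, 9.5 kcal/mol, is smaller than that of partner A, 17.9 kcal/mol. The two bent partners then meet with an electronic interaction energy of -17.6 kcal/mol between the two distorted partners at the transition state at B3LYP-D3(BJ)/def2-SVP in the gas phase. The 17.9 kcal/mol of electronic energy to distort partner A, the 9.5 kcal/mol of electronic energy to distort partner B and the electronic interaction energy of -17.6 kcal/mol between them add up to the barrier of 9.8 kcal/mol in electronic energy above the separated molecules at B3LYP-D3(BJ)/def2-SVP in the gas phase. The climb in enthalpy comes out as an 18.2 kcal/mol barrier at ωB97M-V/def2-TZVP//B3LYP-D3(BJ)/def2-SVP in the gas phase, in enthalpy, above the separated molecules.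

The blind forecast of 17.0 kcal/mol for the barrier in enthalpy above the separated molecules at ωB97M-V/def2-TZVP//B3LYP-D3(BJ)/def2-SVP in the gas phase lies 1.2 kcal/mol under the calculated value and counts as a hit.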